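The trifluoromethyl member is `C=C/[CH:2]=[N+:6](\C)[CH2-:9].C[C:8]#[C:1]C(F)(F)F>>C=C[C@H:2]1[N:6](C)[CH2:9][C:8](C)=[C:1]1C(F)(F)F`, and the methoxy member is `C=C/[CH:2]=[N+:6](\C)[CH2-:9].CO[C:1]#[C:8]C>>C=C[C@H:2]1[N:6](C)[CH2:9][C:8](C)=[C:1]1OC`.

The two reactions shown share their class: either one, taken from left to right as drawn, is a 1,3-dipolar cycloaddition of an azomethine ylide to an alkyne.

The single change between the two structures is the group on C1: a trifluoromethyl group in the trifluoromethyl member, bonded through its carbon, and a methoxy group in the methoxy member, bonded through its oxygen. The left-hand side of each reaction holds two molecules. One is the azomethine ylide, the same in both members, with a vinyl group on C2, a methyl group on N6, a formal positive charge on N6 and a formal negative charge on C9. The other is an alkyne, with a methyl group on C8 and the changed group on C1. The right-hand side holds one molecule, with a ring of five atoms: C2, N6, C9, C8 and C1. Two bonds stand there that the left-hand side has not, C2-C1 and C9-C8. No bond between two atoms is gone from the drawing, but C2-N6 drops to a single bond, C1-C8 drops to a double bond, and both formal charges are gone. On the left-hand side the changed group sits directly on C1, an atom whose bonds change. On the right-hand side it sits on the same atom, now a ring carbon joined to C2 by the new bond and to C8 by the double bond.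

For both members the reaction energy is taken between the separate, relaxed molecules of the two sides, right-hand side less left-hand side; neither the kind of energy nor the medium changes: each number is an electronic reaction energy in the gas phase; the same structures, those optimised at B3LYP-D3(BJ)/def2-SVP, are used at both levels; which member has the lower, that is the more negative, reaction energy is said only for differences above 1.0 kcal/mol.

Taken at B3LYP-D3(BJ)/def2-SVP, the reaction energy is -81.4 kcal/mol in the trifluoromethyl member's case and -83.6 kcal/mol in the methoxy member's: the methoxy member is lower in reaction energy by 2.2 kcal/mol.

At B3LYP-D3(BJ)/def2-TZVP the trifluoromethyl member shows a reaction energy of -73.0 kcal/mol, the methoxy member one of -76.6 kcal/mol: the methoxy member is lower in reaction energy by 3.6 kcal/mol.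

On paper, the methoxy member's reaction forwards and the trifluoromethyl member's backwards add up to an exchange, whose energy is the methoxy member's reaction energy less the trifluoromethyl member's.

Putting B3LYP-D3(BJ)/def2-TZVP in place of B3LYP-D3(BJ)/def2-SVP shifts the trifluoromethyl member's reaction energy by +8.4 kcal/mol and the methoxy member's by +7.0 kcal/mol; the difference between the two changes by 1.4 kcal/mol, from -2.2 kcal/mol to -3.6 kcal/mol.

In this class, where 545 pairs of 374 reactions are counted, the median sizes are 7.3 kcal/mol for the shift of a reaction energy and 0.5 kcal/mol for the change of a difference; in eight pairs out of ten the change stays at 0.9 kcal/mol or less; of 468 pairs with a lower member at B3LYP-D3(BJ)/def2-SVP, that member is still the lower at B3LYP-D3(BJ)/def2-TZVP in 448, the other one in none, and the call is too close in 20; this pair was itself counted.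

Given a further pair from this class, estimate the difference at B3LYP-D3(BJ)/def2-TZVP by the one at B3LYP-D3(BJ)/def2-SVP; eight times out of ten the two lie within 0.9 kcal/mol; the lower member stays the lower in 448 of 468 pairs that can be ranked; single reaction energies are shifted at least twice as much, 7.3 kcal/mol against 0.5 kcal/mol in the median; the counts compare one setting with the other and give no verdict on either level.

This pair's own difference changes by 1.4 kcal/mol between the two settings, outside the rule's 0.9 kcal/mol; at B3LYP-D3(BJ)/def2-SVP as at B3LYP-D3(BJ)/def2-TZVP, the lower reaction energy belongs to the methoxy member.

How often such an estimate holds was counted on some computed cases of the class; for further cases it may hold less often.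

B3LYP-D3(BJ)/def2-TZVP puts the reaction energies too high: on the same geometries ωB97M-V/def2-TZVP gives -87.2 kcal/mol for the trifluoromethyl member and -90.4 kcal/mol for the methoxy member.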